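`C[CH:6]=[N+:3]=[N-:7].CN(C)C(=O)C[C:2]#[CH:4]>>CN(C)C(=O)C[C:2]1=[CH:4][N:7]=[N:3][C@H:6]1C`

`C[CH:6]=[N+:3]=[N-:7].Fc1cc(F)cc(C[C:2]#[CH:4])c1>>C[C@@H:6]1[N:3]=[N:7][CH:4]=[C:2]1Cc1cc(F)cc(F)c1`

Each of the two reactions drawn here, read from left to right, is a 1,3-dipolar cycloaddition of a diazo compound to an alkyne.

What stays the same in both, the dimethylcarbamoyl member and the 3,5-difluorophenyl member, is the diazo partner and the working end of the alkyne. The diazo partner is diazoethane: a chain of C6, N3 and N7, with a methyl group and a hydrogen on C6, a formal plus charge on N3 and a formal minus charge on N7. The other partner is a terminal alkyne in each case: C4 carries a hydrogen and C2 carries a methylene carbon.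

In both reactions two bonds form: C6 joins C2, and N7 joins C4. No bond breaks outright. C6-N3 drops to a single bond, and C2-C4 drops from a triple to a double bond.

The one change sits on the methylene carbon. In the dimethylcarbamoyl member that carbon carries a carbonyl carbon, which is double-bonded to oxygen and bonded to a nitrogen with two methyl groups. In the 3,5-difluorophenyl member it carries a benzene ring with two fluorines. The methylene carbon stands next to C2, so the changed group is further off, attached two bonds from C2.

Each product is a five-membered ring of C6, C2, C4, N7 and N3, with double bonds between C2 and C4 and between N3 and N7. C6 ends up with single bonds to N3, C2, its methyl group and its hydrogen.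

No structure is optimised anew in the solvent model: the geometries are the gas-phase ones; electronic energy and the level B3LYP-D3(BJ)/def2-SVP hold for every barrier here; gaps of 1.0 kcal/mol or less are left uncalled; either member's barrier starts from the separated molecules.

In the gas phase the calculation gives 8.0 kcal/mol for the dimethylcarbamoyl member and 10.6 kcal/mol for the 3,5-difluorophenyl member; the dimethylcarbamoyl member's is the lower by 2.6 kcal/mol.

The dimethylcarbamoyl member comes to a barrier of 9.7 kcal/mol in a conductor-like polarizable continuum model of toluene, the 3,5-difluorophenyl member to one of 11.4 kcal/mol; the dimethylcarbamoyl member's is the lower by 1.7 kcal/mol.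

Going from the gas phase to the conductor-like model of toluene, the barrier of the dimethylcarbamoyl member moves by +1.7 kcal/mol, that of the 3,5-difluorophenyl member by +0.8 kcal/mol; the 3,5-difluorophenyl member's barrier less the dimethylcarbamoyl member's makes a gap of +2.6 kcal/mol before the change and of +1.7 kcal/mol after, a move of 0.9 kcal/mol.

With 326 pairs of 312 reactions of this class counted, the same change of medium moves a barrier by 0.9 kcal/mol in the median and a pair's gap by 0.3 kcal/mol, sizes without sign; eight of ten gaps move by 0.7 kcal/mol or less; of the 225 pairs whose gap is called in the gas phase, the order is kept in the conductor-like model of toluene by 211, turned round by none and too close to call for 14; the count holds this pair too.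

When a further pair of the class is taken up, the estimate of the gap in the conductor-like model of toluene is the gap in the gas phase, to within 0.7 kcal/mol in eight cases of ten; a single barrier is another matter: its median move, 0.9 kcal/mol, is at least twice the gap's, 0.3 kcal/mol; how true the continuum model is lies outside these numbers.

With 0.9 kcal/mol, the move of this pair's gap lies beyond the 0.7 kcal/mol that eight of ten keep; the order of the two holds, with the dimethylcarbamoyl member the lower in the gas phase as in the conductor-like model of toluene.

How often such an estimate holds was counted on some computed cases of the class; for further cases it may hold less often.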